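`Br/[CH:2]=[CH:7]/[CH:6]=[CH2:9].C[C:3](C)=[CH:5]C(=O)C(F)(F)F`

C9-C3 has to form and C2-C5 has to form to get from one side to the other of `Br/[CH:2]=[CH:7]/[CH:6]=[CH2:9].C[C:3](C)=[CH:5]C(=O)C(F)(F)F>>C[C:3]1(C)[CH2:9][CH:6]=[CH:7][C@@H:2](Br)[C@@H:5]1C(=O)C(F)(F)F`. C9 is the methylene end of the diene `[CH2:9]=[CH:6]/[CH:7]=[CH:2]/Br`, and C2 is the carbon at its other end, the one that carries the bromine. On the other partner, C3 carries two methyl groups and C5 carries the trifluoroacetyl group. C9-C6 drops to a single bond, C7-C2 drops to a single bond, C3-C5 drops to a single bond, and C6-C7 rises to a double bond. As drawn, the product is a six-membered ring with C6-C7 as its one double bond. As drawn, from left to right, this step is a Diels-Alder reaction. The transition state in the calculation is exo, with the trifluoroacetyl carbonyl group s-cis to the reacting C3-C5 double bond.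

How high is the climb to that saddle point, and which number deserves the name barrier? How far does the figure move with the kind of energy, and how far with the level?

Here the level is ωB97M-V/def2-TZVP//B3LYP-D3(BJ)/def2-SVP in the gas phase, energies are told in electronic energy and a barrier is measured from the separated molecules, save where something else is named. For this saddle point the calculation gives a 21.5 kcal/mol barrier in electronic energy above the separated molecules at ωB97M-V/def2-TZVP//B3LYP-D3(BJ)/def2-SVP in the gas phase. Bring in the zero-point energy and the saddle point stands at a 23.6 kcal/mol barrier in electronic energy with zero-point energy above the separated molecules at ωB97M-V/def2-TZVP//B3LYP-D3(BJ)/def2-SVP in the gas phase. Enthalpy comes next, with a 22.6 kcal/mol barrier in enthalpy above the separated molecules at ωB97M-V/def2-TZVP//B3LYP-D3(BJ)/def2-SVP in the gas phase. Then comes free energy, where the computed figure is a 38.7 kcal/mol barrier in free energy (harmonic, 1 atm) above the separated molecules at ωB97M-V/def2-TZVP//B3LYP-D3(BJ)/def2-SVP in the gas phase.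

The treatment of low modes after Grimme gives each vibration an entropy lying between that of a harmonic oscillator and that of a free rotor, closer to the rotor the softer the vibration, while zero-point energy and enthalpy stay harmonic. With those low modes the saddle point has a 39.0 kcal/mol barrier in free energy (low modes after Grimme, 1 atm) above the separated molecules at ωB97M-V/def2-TZVP//B3LYP-D3(BJ)/def2-SVP in the gas phase.

The standard state is the last choice to make. Changing it gives a 36.8 kcal/mol barrier in free energy (harmonic, 1 M) above the separated molecules at ωB97M-V/def2-TZVP//B3LYP-D3(BJ)/def2-SVP in the gas phase. With low modes treated as above, the same change gives a 37.1 kcal/mol barrier in free energy (low modes after Grimme, 1 M) above the separated molecules at ωB97M-V/def2-TZVP//B3LYP-D3(BJ)/def2-SVP in the gas phase.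

What does the level do to the bare electronic barrier? With the saddle point and the minima on both sides kept as optimised at B3LYP-D3(BJ)/def2-SVP, the barrier in electronic energy above the separated molecules in the gas phase comes to 13.6 kcal/mol at B3LYP-D3(BJ)/def2-SVP, 13.1 kcal/mol at B3LYP-D3(BJ)/6-31G(d), 16.9 kcal/mol at M06-2X/6-31G(d) and 21.5 kcal/mol at ωB97M-V/def2-TZVP. Take the two shifts in turn. With B3LYP-D3(BJ)/def2-SVP as the reference, B3LYP-D3(BJ)/6-31G(d)//B3LYP-D3(BJ)/def2-SVP moves the barrier, counted from the separated molecules, by no more than 0.5 kcal/mol, in electronic energy in the gas phase: the two values count as about the same. With B3LYP-D3(BJ)/def2-SVP as the reference, M06-2X/6-31G(d)//B3LYP-D3(BJ)/def2-SVP gives a barrier, counted from the separated molecules, that is 3.3 kcal/mol higher, in electronic energy in the gas phase.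

Where does the step lead? The step has a reaction energy of -37.8 kcal/mol in electronic energy between the minima at the two ends of the path at ωB97M-V/def2-TZVP//B3LYP-D3(BJ)/def2-SVP in the gas phase. The same path shows a reaction energy of -33.2 kcal/mol in electronic energy between the minima at the two ends of the path at B3LYP-D3(BJ)/def2-SVP in the gas phase.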